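Three groups stand on or next to the reacting atoms of `C[N+:4](=[CH2:7])[C-:9](C(F)(F)F)[C:6](C1OCCO1)=[O:5]>>C[N:4]1[CH2:7][O:5][C:6](C2OCCO2)=[C:9]1C(F)(F)F`: a methyl group on N4, a trifluoromethyl group on C9 and a dioxolane ring on C6. The step drawn here, read from left to right, is a ring closure of an acyl azomethine ylide to a 4-oxazoline. The reactant `[CH2:7]=[N+:4](C)[C-:9]([C:6](=[O:5])C1OCCO1)C(F)(F)F` carries a formal positive charge on N4 and a formal negative charge on C9, and these two atoms are bonded to each other. N4 is also double-bonded to C7, a methylene end bearing two hydrogens. C9 is bonded to the carbonyl carbon C6, and O5 is the carbonyl oxygen. The dioxolane ring has five atoms, two oxygens and three carbons, and it joins C6 through the carbon between its two oxygens. That carbon bears one hydrogen. The product `C[N:4]1[CH2:7][O:5][C:6](C2OCCO2)=[C:9]1C(F)(F)F` is neutral, with no formal charge on any atom. One bond forms: C7-O5 closes between the methylene end and the carbonyl oxygen. N4-C7 drops to a single bond. C6-O5 drops to a single bond. C9-C6 rises to a double bond. The new ring has five atoms, in the order N4, C7, O5, C6, C9, and it contains one nitrogen, one oxygen and three carbons. Its double bond joins an oxygen-bearing carbon, C6, to a nitrogen-bearing carbon, C9. Barriers are told in electronic energy, at B3LYP-D3(BJ)/def2-SVP; a barrier is counted from the reactant at its lowest located minimum; the geometries are those optimised in the gas phase, and a solvent model enters by single-point energies on them. For this step the calculation gives a barrier of 3.9 kcal/mol in the gas phase and of 5.3 kcal/mol in a conductor-like polarizable continuum model of acetonitrile, a shift of +1.4 kcal/mol with the change of medium. With 43 steps of this class counted, a median shift of +1.2 kcal/mol is found, and a span of +0.4 kcal/mol to +2.0 kcal/mol for eight of ten; this step, itself counted, lies within that span. Should a further step of the class come up, add 1.2 kcal/mol to its barrier in the gas phase to estimate the one in the conductor-like model of acetonitrile, plus or minus 0.8 kcal/mol, the farthest that the span runs from its median; no error of a continuum model is in that margin, only the spread of the shift; more than half of the median shift is margin here (0.8 kcal/mol of 1.2 kcal/mol): the direction carries to a further step, the size much less so. This step's barrier by the rule is 3.9 kcal/mol plus 1.2 kcal/mol, which is 5.1 kcal/mol; in the conductor-like model of acetonitrile the calculation finds 5.3 kcal/mol; the two lie 0.2 kcal/mol apart, inside the margin; with nothing added the gap would be 1.4 kcal/mol.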